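Which bonds have to be made and broken in `O=c1o[cH:8][cH:7][cH:3][cH:5]1.C/[CH:6]=[CH:1]/Br>>C[C@@H:6]1[C@@H:5]2C(=O)O[C@@H:8]([CH:7]=[CH:3]2)[C@H:1]1Br`? Two bonds form, C5-C6 and C8-C1. Now look at what happens to the bonds around them: C6-C1 drops to a single bond, C5-C3 and C7-C8 each drop to a single bond, and C3-C7 rises to a double bond. Does any bond break outright? As drawn, none does. The step drawn here, read from left to right, is a Diels-Alder reaction of a 2-pyrone with an alkene.

The saddle point and the minima on both sides were optimised at B3LYP-D3(BJ)/def2-SVP in the gas phase, and every other level here is a single point on those geometries. So you have some open questions. How high is the barrier at each level? What reaction energy does each level give? And how far does each barrier stand from the one at the level of the optimisation?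

Start with the barriers, and with the convention: barriers are counted from the separated molecules; unless something else is named they are given in electronic energy, in the gas phase, at B3LYP-D3(BJ)/def2-SVP. The calculation puts this step at a barrier in electronic energy above the separated molecules at B3LYP-D3(BJ)/def2-SVP in the gas phase that comes to 17.4 kcal/mol. Change only the basis set and you have a barrier in electronic energy above the separated molecules at B3LYP-D3(BJ)/def2-TZVP//B3LYP-D3(BJ)/def2-SVP in the gas phase that comes to 21.4 kcal/mol. Now keep the basis set of the optimisation and change the functional. One such single point brings a barrier in electronic energy above the separated molecules at PBE0-D3(BJ)/def2-SVP//B3LYP-D3(BJ)/def2-SVP in the gas phase that comes to 15.0 kcal/mol. A second brings a barrier in electronic energy above the separated molecules at ωB97X-D/def2-SVP//B3LYP-D3(BJ)/def2-SVP in the gas phase that comes to 21.2 kcal/mol. What remains? Two levels where functional and basis set both change. One of them yields a barrier in electronic energy above the separated molecules at M06-2X/6-31G(d)//B3LYP-D3(BJ)/def2-SVP in the gas phase that comes to 18.2 kcal/mol. The other yields a barrier in electronic energy above the separated molecules at ωB97M-V/def2-TZVP//B3LYP-D3(BJ)/def2-SVP in the gas phase that comes to 21.8 kcal/mol.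

Now turn to the two ends of the path, in the same order of levels. The step carries a -26.7 kcal/mol reaction energy in electronic energy between the separate, relaxed molecules of the two sides at B3LYP-D3(BJ)/def2-SVP in the gas phase. Next you meet a -20.7 kcal/mol reaction energy in electronic energy between the separate, relaxed molecules of the two sides at B3LYP-D3(BJ)/def2-TZVP//B3LYP-D3(BJ)/def2-SVP in the gas phase. Then comes a -36.2 kcal/mol reaction energy in electronic energy between the separate, relaxed molecules of the two sides at PBE0-D3(BJ)/def2-SVP//B3LYP-D3(BJ)/def2-SVP in the gas phase. After that you have a -33.4 kcal/mol reaction energy in electronic energy between the separate, relaxed molecules of the two sides at ωB97X-D/def2-SVP//B3LYP-D3(BJ)/def2-SVP in the gas phase. The last two entries are a -33.3 kcal/mol reaction energy in electronic energy between the separate, relaxed molecules of the two sides at M06-2X/6-31G(d)//B3LYP-D3(BJ)/def2-SVP in the gas phase, and a -31.6 kcal/mol reaction energy in electronic energy between the separate, relaxed molecules of the two sides at ωB97M-V/def2-TZVP//B3LYP-D3(BJ)/def2-SVP in the gas phase.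

Back to the barriers: how far does each one shift? Take the change of basis set alone: from B3LYP-D3(BJ)/def2-SVP to B3LYP-D3(BJ)/def2-TZVP//B3LYP-D3(BJ)/def2-SVP the barrier, counted from the separated molecules, rises by 4.0 kcal/mol; both barriers are in electronic energy in the gas phase. Now the change of functional: from B3LYP-D3(BJ)/def2-SVP to PBE0-D3(BJ)/def2-SVP//B3LYP-D3(BJ)/def2-SVP the barrier, counted from the separated molecules, falls by 2.4 kcal/mol; both barriers are in electronic energy in the gas phase. The second such case reads the same way: from B3LYP-D3(BJ)/def2-SVP to ωB97X-D/def2-SVP//B3LYP-D3(BJ)/def2-SVP the barrier, counted from the separated molecules, rises by 3.8 kcal/mol; both barriers are in electronic energy in the gas phase. Where functional and basis set both change, from B3LYP-D3(BJ)/def2-SVP to M06-2X/6-31G(d)//B3LYP-D3(BJ)/def2-SVP the barrier, counted from the separated molecules, moves by 0.8 kcal/mol, which counts as about the same; both barriers are in electronic energy in the gas phase. And for the remaining level, from B3LYP-D3(BJ)/def2-SVP to ωB97M-V/def2-TZVP//B3LYP-D3(BJ)/def2-SVP the barrier, counted from the separated molecules, rises by 4.4 kcal/mol; both barriers are in electronic energy in the gas phase.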